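`CO/[C:4](=[N:9]\C)[N-:7][N+:5]#[C:3]c1ccc(F)cc1`

As drawn, C4 carries a methoxy group, N9 a methyl group and C3 a para-fluorophenyl ring in the step `CO/[C:4](=[N:9]\C)[N-:7][N+:5]#[C:3]c1ccc(F)cc1>>CO[c:4]1[n:9](C)[c:3](-c2ccc(F)cc2)[n:5][n:7]1`. As drawn, from left to right, this step is a ring closure of an N-imidoyl nitrile imine to a 4H-1,2,4-triazole.

The reactant, `C/[N:9]=[C:4](/[N-:7][N+:5]#[C:3]c1ccc(F)cc1)OC`, holds the reacting atoms in an open chain whose ends are N9 and C3. N9 is joined to C4 by a double bond, C4 to N7 by a single bond, N7 to N5 by a single bond, and N5 to C3 by a triple bond. N7 bears a formal negative charge and N5, its neighbour, a formal positive charge. These two charges cancel, and the molecule has no net charge.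

The product, `COc1nnc(-c2ccc(F)cc2)n1C`, is drawn with no formal charges. Its five-membered ring holds three nitrogen atoms and two carbon atoms.

The new bond is C3-N9, which joins the two ends of the chain, and the drawing shows no bond that breaks. N9 now has three partners: C3, C4 and its methyl carbon. N5 and N7 stand side by side in the ring and carry no substituent.

Written with localised bonds, the ring shows three further changes. C4-N9 drops to a single bond, N7-C4 rises to a double bond, and C3-N5 drops from a triple to a double bond.

The geometries come from B3LYP-D3(BJ)/def2-SVP and stay the same at both levels; a reaction energy is the difference between the reactant and the product, each at its lowest located minimum; the energies are electronic, in the gas phase. From B3LYP-D3(BJ)/def2-SVP to B3LYP-D3(BJ)/def2-TZVP this step's reaction energy goes from -51.0 kcal/mol to -49.1 kcal/mol: the reaction energy shifts by +1.9 kcal/mol. In this class, with 65 steps counted, the shift has its median at +1.7 kcal/mol; +1.0 kcal/mol to +2.2 kcal/mol holds eight of ten; among those counted, this step lies inside that span. For a further step of this class, add 1.7 kcal/mol to its reaction energy at B3LYP-D3(BJ)/def2-SVP to estimate the one at B3LYP-D3(BJ)/def2-TZVP, usually to within 0.7 kcal/mol, as far as that span reaches from the median; such a margin covers the move from one level to the other and says nothing of the error left at the second. Worked on this step, -51.0 kcal/mol plus 1.7 kcal/mol makes -49.3 kcal/mol, where B3LYP-D3(BJ)/def2-TZVP gives -49.1 kcal/mol; the two values lie 0.2 kcal/mol apart, inside the margin; the rule aside, 1.9 kcal/mol separates the value at B3LYP-D3(BJ)/def2-SVP from the value at B3LYP-D3(BJ)/def2-TZVP.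

How often such an estimate holds was counted on some computed cases of the class; for further cases it may hold less often.

On the same geometries the more reliable ωB97M-V/def2-TZVP gives this step a reaction energy of -58.6 kcal/mol.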